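`FC(F)(F)c1cccc(-c2ccc[c:2]([N:3]=[N+:4]=[N-:5])[n:8]2)c1`

One bond has to be made, N8-N5, and I read it off this step: `FC(F)(F)c1cccc(-c2ccc[c:2]([N:3]=[N+:4]=[N-:5])[n:8]2)c1>>FC(F)(F)c1cccc(-c2ccc[c:2]3[n:3][n:4][n:5][n:8]23)c1`. Nothing has to break outright. Other bonds change by order alone: in the Kekulé form, C2-N3 goes upward and N3-N4 and C2-N8 downward, while N4-N5 stays double there and goes downward only in its computed order.

I check the drawing. N3, N4 and N5 form a chain on C2. N4 carries a formal plus charge and N5 a formal minus charge. N8 is the ring nitrogen bonded directly to C2. So N5, the end of the chain, bonds to N8, and a five-membered ring closes from C2, N3, N4, N5 and N8. That ring shares the C2-N8 edge with the six-membered ring. The trifluoromethyl group stays on the other aryl ring, outside every bond I named. The step drawn here, read from left to right, is an azide-tetrazole ring closure.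

Now I fix the structures. The saddle point and the minima on both sides were optimised at B3LYP-D3(BJ)/def2-SVP. Every other level here is a single point on those structures. My questions are plain. How high is the saddle point above the reactant? How far does that number differ from level to level? And where does the product side lie against the reactant side at each level? I set the convention for all of this: the level is B3LYP-D3(BJ)/def2-SVP in the gas phase and the energies are given in electronic energy, unless something else is named; a barrier is counted from the reactant at its lowest located minimum.

I take the shifts before the barriers. I start with the first single-point level.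

Going from B3LYP-D3(BJ)/def2-SVP to M06-2X/6-311+G(d,p)//B3LYP-D3(BJ)/def2-SVP, in electronic energy in the gas phase, raises the barrier, counted from the reactant at its lowest located minimum, by 1.2 kcal/mol.

Now the second single-point level.

Going from B3LYP-D3(BJ)/def2-SVP to ωB97M-V/def2-TZVP//B3LYP-D3(BJ)/def2-SVP, in electronic energy in the gas phase, moves the barrier, counted from the reactant at its lowest located minimum, by 1.0 kcal/mol, which counts as about the same.

With both shifts in hand, I write out the barriers, starting from the geometry's own level. Keeping the structures of the saddle point and of the minima on both sides as B3LYP-D3(BJ)/def2-SVP gave them, the barrier in electronic energy above the reactant at its lowest located minimum in the gas phase is 21.1 kcal/mol at B3LYP-D3(BJ)/def2-SVP, 22.2 kcal/mol at M06-2X/6-311+G(d,p) and 20.1 kcal/mol at ωB97M-V/def2-TZVP.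

One question is left, the reaction energies, and I keep the same order of levels. The calculation gives a reaction energy of 3.7 kcal/mol in electronic energy between the separate, relaxed molecules of the two sides at B3LYP-D3(BJ)/def2-SVP in the gas phase. Next comes a reaction energy of -0.6 kcal/mol in electronic energy between the separate, relaxed molecules of the two sides at M06-2X/6-311+G(d,p)//B3LYP-D3(BJ)/def2-SVP in the gas phase. Last stands a reaction energy of -2.2 kcal/mol in electronic energy between the separate, relaxed molecules of the two sides at ωB97M-V/def2-TZVP//B3LYP-D3(BJ)/def2-SVP in the gas phase.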